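The bonds that have to be made and broken carry the atom labels of the reaction `[H]/N=[N:9]\[C:7](O)(/C(N)=N\[H])[O:1][CH3:2]>>[H]/N=[N:9]/[CH3:2].[H]/N=C(/N)[C:7](O)=[O:1]`. What changes in this step is this: a carbon-nitrogen bond forms, a carbon-nitrogen bond breaks, a carbon-oxygen bond breaks and a carbon-oxygen single bond becomes a double bond; the class of this step holds steps that start from one molecule, taken from two public data sets and computed anew, that share one pattern of such changes with it. Membership goes by the changing bonds and by which of them share an atom, not by what else the molecule bears; the largest member has 10 non-hydrogen atoms. The reactant `[H]/N=[N:9]\[C:7](O)([O:1][CH3:2])/C(N)=N\[H]` is a single open-chain molecule in which C7 is a carbon with four single bonds. C7 bears a hydroxyl group, the methoxy oxygen O1, the nitrogen N9 and the carbon of an amidine group; that carbon carries an amino group and an imine nitrogen with its hydrogen. O1 carries the methyl carbon C2, and N9 is double-bonded to a second nitrogen that bears one hydrogen. In the step, C2-N9 forms and C2-O1 breaks. N9-C7 breaks in the same step, and C7-O1 rises to a double bond. At the saddle point the reacting atoms O1, C2, N9 and C7 form a ring of four atoms. Two molecules result. In `[H]/N=[N:9]/[CH3:2]` the new bond joins C2 to N9, and N9 now bears the methyl group. In `[H]/N=C(/N)[C:7](=[O:1])O` C7 is the carbon of a carboxylic acid group, with O1 as its carbonyl oxygen. The two barriers told here count from the minimum at the reactant end of the path; in this class one molecule passes through the saddle point; all at B3LYP-D3(BJ)/def2-SVP in the gas phase, the geometries and harmonic frequencies too. To the electronic barrier is added the change in zero-point energy, the energy that a molecule's vibrations keep even at absolute zero. This step's barrier is 53.3 kcal/mol in electronic energy and 50.9 kcal/mol with zero-point energy: a correction of -2.4 kcal/mol. Four in five of 123 counted steps of the class show a correction from -2.9 kcal/mol to -1.2 kcal/mol, median -1.9 kcal/mol; this step's correction lies inside that range. For a further step of the class: its electronic barrier less 1.9 kcal/mol, margin 1.0 kcal/mol: enough in at least four of five counted steps. 53.3 kcal/mol less 1.9 kcal/mol leaves 51.4 kcal/mol; computed: 50.9 kcal/mol; the gap, 0.5 kcal/mol, lies inside the margin.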